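`N#C[C:2]#[N+:6][O-:4].FC(F)(F)[N:5]=[CH2:9]`

Two new bonds have to be made in this step, C2-N5 and O4-C9, and the reaction as drawn is `N#C[C:2]#[N+:6][O-:4].FC(F)(F)[N:5]=[CH2:9]>>N#C[C:2]1=[N:6][O:4][CH2:9][N:5]1C(F)(F)F`. The left side holds two separate molecules, and the right side holds one. O4 and C9 lie in different molecules on the left, as do C2 and N5. Of the bonds already present, none is lost in the drawing. C2-N6 is a triple bond on the left and a double bond on the right, and N5-C9 is a double bond on the left and a single bond on the right. N6-O4 is a single bond on both sides, with a formal positive charge on N6 and a formal negative charge on O4 on the left.

In `N#C[C:2]#[N+:6][O-:4]`, C2 carries the cyano group. In `[CH2:9]=[N:5]C(F)(F)F`, C9 is a methylene end and N5 carries the trifluoromethyl group. The molecule on the right, `N#C[C:2]1=[N:6][O:4][CH2:9][N:5]1C(F)(F)F`, holds a ring of five atoms. Going round it, one meets C2, N6, O4, C9 and N5, with the cyano group still on C2 and the trifluoromethyl group still on N5. The step drawn here, read from left to right, is a 1,3-dipolar cycloaddition of a nitrile oxide to an imine.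

Open at this stage are the place of the transition state, the height of the barrier and the energy of the whole step. The setting, unless another is named: electronic energy, B3LYP-D3(BJ)/def2-SVP, the gas phase, with a barrier measured from the complex of the two partners. Charges are IAO charges and bond orders are Wiberg bond orders in the IAO basis.

Look at C2 and N5, and at O4 and C9, the two pairs of atoms that the new bonds join. 26% into the stretch of the path in which the bonds change, the electronic energy at B3LYP-D3(BJ)/def2-SVP in the gas phase stands at 15.4 kcal/mol above the complex of the two partners; C2-N5 is 2.16 Å long (bond order 0.22), O4-C9 is 2.31 Å long (0.18).

Where does the transition state lie? The transition state comes at 34% of the stretch of the path in which the bonds change.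

How high is the barrier? In the calculation the climb comes to a 16.0 kcal/mol barrier in electronic energy above the complex of the two partners at B3LYP-D3(BJ)/def2-SVP in the gas phase. Beside it stands a 16.9 kcal/mol barrier in electronic energy above the complex of the two partners at ωB97M-V/def2-TZVP//B3LYP-D3(BJ)/def2-SVP in the gas phase.

Is this transition state early or late? Early or late is judged here by the bond orders: on average the two forming bonds have come 28% of their way at the transition state (early under 40%, late over 60%), which makes it early; the place on the way, in per cent of the stretch, is a second measure. The path runs in one stage.

In the drawn ring, C9 stands between O4 and N5, and C2 stands between N5 and N6.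

How long are C2-N5 and O4-C9 beyond the barrier? 97% into the stretch of the path in which the bonds change, the electronic energy at B3LYP-D3(BJ)/def2-SVP in the gas phase stands at 23.7 kcal/mol below the complex of the two partners; C2-N5 is 1.46 Å long (bond order 0.97), O4-C9 is 1.54 Å long (0.86). The point at 97% of that stretch is not the path's end: its energy stands 4.5 kcal/mol above the minimum at the product end of the path. The calculation gives a -28.2 kcal/mol reaction energy in electronic energy between the minima at the two ends of the path at B3LYP-D3(BJ)/def2-SVP in the gas phase. This step's reaction energy is better taken from ωB97M-V/def2-TZVP, which on the same geometries gives -37.6 kcal/mol.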